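Which bonds have to be made and broken in `C[CH2:6][C@@H:1](CC=O)[N+:4](C)(C)[O-:5]>>C/[CH:6]=[CH:1]\CC=O.C[N:4](C)[OH:5]`? As drawn, from left to right, this step is a Cope elimination. One bond forms, H6-O5, and two break, H6-C6 and C1-N4. What do you start from? A single molecule, an amine oxide. N4 carries a formal positive charge and bears two methyl groups, C1 and O5, and O5 carries the formal negative charge. C1 is a stereocentre: besides N4 it bears one hydrogen, C6 and a methylene group that leads on to an aldehyde. And C6? It is a methylene carbon that bears H6, a second hydrogen and a methyl group. What comes out? Two molecules. In the first, `C/[CH:6]=[CH:1]\CC=O`, C6-C1 rises to a double bond, drawn as the Z alkene, and C6 and C1 each now bear one hydrogen. In the second, dimethylhydroxylamine, `C[N:4](C)[OH:5]`, O5 now bears the former H6 and N4 is neutral. In this class one molecule passes through the saddle point; its barriers here are measured from the reactant at its lowest located minimum, at B3LYP-D3(BJ)/def2-SVP, gas phase, on that level's own geometries and harmonic frequencies. To the electronic barrier is added the change in zero-point energy, the energy that a molecule's vibrations keep even at absolute zero. A barrier of 13.0 kcal/mol with zero-point energy stands beside this step's electronic barrier of 18.1 kcal/mol: the correction is -5.1 kcal/mol. A median correction of -4.3 kcal/mol comes from 86 counted steps of the class; the range -4.8 kcal/mol to -3.6 kcal/mol covers four of five; the step told here lies under that range. Once 4.3 kcal/mol was taken off, the electronic barrier came within the margin, 0.7 kcal/mol, of the barrier with zero-point energy in at least four of five counted steps; estimate a further step likewise. Checked on this step itself: 13.8 kcal/mol from the rule, 13.0 kcal/mol from the calculation, a distance of 0.8 kcal/mol, outside the margin. B3LYP-D3(BJ)/def2-SVP puts this step's electronic barrier too low: on the same geometries ωB97M-V/def2-TZVP gives 27.8 kcal/mol.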